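A chemist reads this one from the drawing. At the reactant end of the path stand the carbene `F[C:4]F` and the ring partner `CCO[C:2]1=[CH:7]C(=O)CCC1`, and the whole change as drawn is `F[C:4]F.CCO[C:2]1=[CH:7]C(=O)CCC1>>CCO[C@:2]12CCCC(=O)[C@H:7]1[C:4]2(F)F`. The step drawn here, read from left to right, is an addition of a singlet carbene to an alkene (cyclopropanation).

C4 is the carbene carbon, and it carries the two fluorines and nothing else. The partner is a six-membered carbon ring. In it C2 bears the ethoxy group and is double-bonded to C7. C7 carries one hydrogen and is bonded to the ketone carbon, and three methylene groups close the ring from the ketone carbon back to C2. Two bonds form, C4-C2 and C4-C7. C2-C7 drops to a single bond. C4, C2 and C7 then make a three-membered ring fused to the six-membered one, with C4 bonded to both ends of the old double bond. The ketone, the ethoxy group and the two fluorines are drawn alike on both sides, and the drawn product marks C2 and C7 as stereocentres. C2 ends up with four bonds to heavy atoms, C7 with three and its hydrogen.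

The open matters for anyone planning this step are where the transition state lies, how high it stands, and how the two new bonds look on the way. Energies are given in electronic energy at B3LYP-D3(BJ)/def2-SVP in the gas phase and a barrier is counted from the complex of the two partners, unless something else is named. By bond order is meant the Wiberg bond order in the IAO basis, by charge the IAO charge.

Where does the transition state lie on this path? 47% of the stretch of the path in which the bonds change lies before the transition state. Judged by how far the bond changes have come at the transition state, 46% on average (under 40% early, over 60% late), the transition state is central; the per cent of the stretch says where it lies on the way, which is another measure. Along the path the bonds change in one stage.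

What does it cost to get over that pass? The calculation gives a 12.8 kcal/mol barrier in electronic energy above the complex of the two partners at B3LYP-D3(BJ)/def2-SVP in the gas phase. Beside it stands an 18.9 kcal/mol barrier in electronic energy above the complex of the two partners at ωB97M-V/def2-TZVP//B3LYP-D3(BJ)/def2-SVP in the gas phase.

How long are C4-C2 and C4-C7 at the top of the pass, and what bond orders do they carry? 47% into the stretch of the path in which the bonds change, the electronic energy at B3LYP-D3(BJ)/def2-SVP in the gas phase stands at 12.8 kcal/mol above the complex of the two partners; C4-C2 is 1.90 Å long (bond order 0.48), C4-C7 is 2.34 Å long (0.40).

And where do the same two bonds stand further along the path? 73% into that stretch the energy stands at 3.4 kcal/mol; C4-C2 is 1.59 Å long (bond order 0.86), C4-C7 is 2.05 Å long (0.61). The point at 73% of that stretch is not the path's end: its energy stands 33.9 kcal/mol above the minimum at the product end of the path. For the step as drawn, the computed figure is a -30.5 kcal/mol reaction energy in electronic energy between the minima at the two ends of the path at B3LYP-D3(BJ)/def2-SVP in the gas phase.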